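Start with what you can read straight off the drawing: `CC[N:6]=[N+:1]=[N-:2].C[C:3]#[C:5]c1ncco1>>CC[n:6]1[n:1][n:2][c:5](-c2ncco2)[c:3]1C`. C5 carries the oxazol-2-yl ring, C3 carries a methyl group, and N6 carries the ethyl group of the azide. Now swap one thing. In `C[C:3]#[C:5]c1ccccn1` a 2-pyridyl ring stands on C5, and everything else stays as drawn. Where does that change sit? Directly on an atom that gains a bond: N2-C5 forms at the ring-bearing carbon, and N6-C3 forms at the other end of the alkyne.

What would you expect from the structures alone? The forecaster reasoned that either ring would pull electron density from the alkyne and help the terminal azide nitrogen engage C5. The oxazol-2-yl group was thought to pull at least as hard as the six-membered ring. It reasoned that the smaller five-membered ring would also twist less out of conjugation in the bent transition state. It expected the oxazol-2-yl member to have the lower barrier and guessed a size for the gap.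

First the convention for the energies: unless something else is named, an energy here is an electronic energy at ωB97M-V/def2-TZVP on geometries from B3LYP-D3(BJ)/def2-SVP in the gas phase, and a barrier is counted from the complex of the two partners. On the order of the two members, the blind forecast that the oxazol-2-yl member would have the lower barrier holds: the barrier in electronic energy above the complex of the two partners at ωB97M-V/def2-TZVP//B3LYP-D3(BJ)/def2-SVP in the gas phase for the oxazol-2-yl member, 24.2 kcal/mol, is lower than that for the 2-pyridyl member, 25.9 kcal/mol. The blind forecast of 1.3 kcal/mol for the gap by which the oxazol-2-yl member would lie below the other, both barriers taken in electronic energy above the complex of the two partners at ωB97M-V/def2-TZVP//B3LYP-D3(BJ)/def2-SVP in the gas phase, came out 0.4 kcal/mol too small, which counts as a hit. Read across the pair, the barrier in electronic energy above the complex of the two partners at ωB97M-V/def2-TZVP//B3LYP-D3(BJ)/def2-SVP in the gas phase of the 2-pyridyl member lies 1.7 kcal/mol above that of the oxazol-2-yl member.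

What do the two transition states look like? The bond orders are of Wiberg's kind, in the IAO basis and the charges are IAO charges, at B3LYP-D3(BJ)/def2-SVP. The transition state is early in both members. How far has N2-C5 come at the changed atom, and how far N6-C3? At the transition state of the oxazol-2-yl member, N6-C3 and N2-C5 are about equally far along, and N2-C5 and N6-C3 are about equally far along at the transition state of the 2-pyridyl member. What else do you find when you set the two side by side? The two members are about the same in the mean share of their change in bond order that the two forming bonds have made, the charge on N6, the charge on C3 and the synchronicity, all at the transition state.

Now turn to what differs. What about the charges at the two ends of N2-C5? The charge on N2 at the transition state of the oxazol-2-yl member, -0.14 e, is more positive than that at the transition state of the 2-pyridyl member, -0.17 e. At the other end, the calculation has -0.11 e on C5 at the transition state of the oxazol-2-yl member and -0.09 e on C5 at the transition state of the 2-pyridyl member.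

And where does the step end? The reaction energy in electronic energy between the minima at the two ends of the path at ωB97M-V/def2-TZVP//B3LYP-D3(BJ)/def2-SVP in the gas phase for the oxazol-2-yl member, -73.7 kcal/mol, and that for the 2-pyridyl member, -73.8 kcal/mol, are about the same.

One further pair of barriers closes the case. Here you meet a 21.6 kcal/mol barrier in electronic energy above the complex of the two partners at B3LYP-D3(BJ)/def2-SVP in the gas phase for the oxazol-2-yl member. Next to it stands a 22.2 kcal/mol barrier in electronic energy above the complex of the two partners at B3LYP-D3(BJ)/def2-SVP in the gas phase for the 2-pyridyl member.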